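`CO[c:3]1o[cH:9][cH:2][cH:8]1.CCOC[CH:1]=[O:6]`

The ring of six reacting atoms at the saddle point runs through C3, C8, C2, C9, O6 and C1 of this step: `CO[c:3]1o[cH:9][cH:2][cH:8]1.CCOC[CH:1]=[O:6]>>CCOC[C@@H:1]1[C@:3]2(OC)O[C@@H:9]([CH:2]=[CH:8]2)[O:6]1`. On the left, `CO[c:3]1[cH:8][cH:2][cH:9]o1` is a five-membered ring with one oxygen, and it bears a methoxy group on C3. C9 is the other carbon next to the ring oxygen. Its partner `CCOC[CH:1]=[O:6]` is an aldehyde, with C1 double-bonded to O6.

The step drawn here, read from left to right, is a hetero-Diels-Alder reaction of a diene with a heterodienophile.

Two bonds form, C3-C1 and C9-O6. C1-O6 drops to a single bond, C3-C8 and C2-C9 each drop to a single bond, and C8-C2 rises to a double bond. That leaves `CCOC[C@H:1]1[O:6][C@@H:9]2[CH:2]=[CH:8][C@@:3]1(OC)O2` on the right, with the methoxy group still on C3.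

The saddle point and the minima on both sides were optimised at B3LYP-D3(BJ)/def2-SVP. Every other level here is a single point on those structures. What I want to know as a synthetic chemist is plain: how high is the barrier, what does each other level give for this saddle point, and how far apart do the numbers stand?

Unless something else is named, an energy here is an electronic energy at B3LYP-D3(BJ)/def2-SVP in the gas phase and a barrier is counted from the separated molecules. The starting figure is a 22.3 kcal/mol barrier at B3LYP-D3(BJ)/def2-SVP in the gas phase, in electronic energy, above the separated molecules. The first single point brings a 30.2 kcal/mol barrier at B3LYP/6-31G(d)//B3LYP-D3(BJ)/def2-SVP in the gas phase, in electronic energy, above the separated molecules. A second name on the basis set of the optimisation brings a 19.1 kcal/mol barrier at PBE0-D3(BJ)/def2-SVP//B3LYP-D3(BJ)/def2-SVP in the gas phase, in electronic energy, above the separated molecules. Then come two single points that differ in basis set. One yields a 24.4 kcal/mol barrier at M06-2X/6-311+G(d,p)//B3LYP-D3(BJ)/def2-SVP in the gas phase, in electronic energy, above the separated molecules. The other yields a 26.2 kcal/mol barrier at M06-2X/def2-TZVP//B3LYP-D3(BJ)/def2-SVP in the gas phase, in electronic energy, above the separated molecules. The final single point yields a 25.5 kcal/mol barrier at ωB97M-V/def2-TZVP//B3LYP-D3(BJ)/def2-SVP in the gas phase, in electronic energy, above the separated molecules.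

Now the reaction energies, in the same order. The calculation has a reaction energy of 0.6 kcal/mol at B3LYP-D3(BJ)/def2-SVP in the gas phase, in electronic energy, between the separate, relaxed molecules of the two sides and a reaction energy of 6.2 kcal/mol at B3LYP/6-31G(d)//B3LYP-D3(BJ)/def2-SVP in the gas phase, in electronic energy, between the separate, relaxed molecules of the two sides. Next stand a reaction energy of -6.4 kcal/mol at PBE0-D3(BJ)/def2-SVP//B3LYP-D3(BJ)/def2-SVP in the gas phase, in electronic energy, between the separate, relaxed molecules of the two sides and a reaction energy of -2.1 kcal/mol at M06-2X/6-311+G(d,p)//B3LYP-D3(BJ)/def2-SVP in the gas phase, in electronic energy, between the separate, relaxed molecules of the two sides. The remaining two are a reaction energy of -0.3 kcal/mol at M06-2X/def2-TZVP//B3LYP-D3(BJ)/def2-SVP in the gas phase, in electronic energy, between the separate, relaxed molecules of the two sides and a reaction energy of -2.3 kcal/mol at ωB97M-V/def2-TZVP//B3LYP-D3(BJ)/def2-SVP in the gas phase, in electronic energy, between the separate, relaxed molecules of the two sides.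

How far does each single point stand from the starting barrier? Taking the first one again, set against B3LYP-D3(BJ)/def2-SVP, B3LYP/6-31G(d)//B3LYP-D3(BJ)/def2-SVP raises the barrier, counted from the separated molecules, by 7.9 kcal/mol; both barriers are in electronic energy in the gas phase. For the second, set against B3LYP-D3(BJ)/def2-SVP, PBE0-D3(BJ)/def2-SVP//B3LYP-D3(BJ)/def2-SVP lowers the barrier, counted from the separated molecules, by 3.2 kcal/mol; both barriers are in electronic energy in the gas phase. Of the pair that differ in basis set, the first entry runs like this: set against B3LYP-D3(BJ)/def2-SVP, M06-2X/6-311+G(d,p)//B3LYP-D3(BJ)/def2-SVP raises the barrier, counted from the separated molecules, by 2.1 kcal/mol; both barriers are in electronic energy in the gas phase. For its partner, set against B3LYP-D3(BJ)/def2-SVP, M06-2X/def2-TZVP//B3LYP-D3(BJ)/def2-SVP raises the barrier, counted from the separated molecules, by 3.9 kcal/mol; both barriers are in electronic energy in the gas phase. Finally, set against B3LYP-D3(BJ)/def2-SVP, ωB97M-V/def2-TZVP//B3LYP-D3(BJ)/def2-SVP raises the barrier, counted from the separated molecules, by 3.2 kcal/mol; both barriers are in electronic energy in the gas phase.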